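The bonds to be made and broken stand in the reaction as drawn: `FC(F)(F)O[C:8]1=[CH:4][C@@H:3]2O[C@H:1]1[CH:6]=[CH:9]2>>FC(F)(F)O[c:8]1[cH:4][cH:3]o[cH:1]1.[CH:9]#[CH:6]`. The step drawn here, read from left to right, is a retro-Diels-Alder loss of an alkyne from a 7-oxanorbornadiene to a furan. Two bonds break, C3-C9 and C1-C6, and no pair of atoms that stands apart in the reactant becomes bonded; every other change lies in a bond that already exists. C3-C4 rises to a double bond, C8-C1 rises to a double bond, C4-C8 drops to a single bond, and C6-C9 rises to a triple bond.

The reactant is a bicycle. Six carbon atoms make up a six-membered ring, in the sequence C1, C8, C4, C3, C9, C6, and one oxygen atom bridges C1 and C3. This bridge closes two five-membered rings, which share the oxygen atom, C1 and C3. Each of these rings holds one carbon-carbon double bond: C4-C8 in one, C6-C9 in the other. Both bonds that break belong to the ring that holds C6 and C9, and they join its two-carbon unit to the bridgehead atoms. With C6 and C9 gone as ethyne, each still bearing its one hydrogen, the other five-membered ring remains as the furan, made up of the oxygen atom, C1, C8, C4 and C3.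

The substitution is confined to one atom. C8 carries a trifluoromethoxy group, attached through its oxygen atom, while C1, C3, C4, C6 and C9 each carry one hydrogen. C8 is directly bonded to C1, so the substituted carbon stands next to one end of the breaking bond C1-C6. C3, at the end of the breaking bond C3-C9, is two bonds from C8, by way of C4. The two breaking bonds therefore have different surroundings, and the reactant has no symmetry that relates them. In the product the trifluoromethoxy group is still on C8, between C1 and C4, and C1 and C3 flank the ring oxygen.

Counted from the minimum at the reactant end of the path, the energies are electronic, at B3LYP-D3(BJ)/def2-SVP in the gas phase; how far a bond has come is measured by the share made of its change in Wiberg bond order from end to end of the path. The step has a barrier of 37.2 kcal/mol and a reaction energy of +11.7 kcal/mol. The saddle point in numbers: C3-C9 2.19 Å (bond order 0.38) and C1-C6 2.13 Å (bond order 0.40). At the saddle point the two breaking bonds have come 60% of their way on the mean; its class, 90 steps computed alike, has a median of 60%, with eight of ten from 59% to 62%: this step lies at that median. Halved at the median of their reaction energies, +11.2 kcal/mol, these steps show a median of 60% at the saddle points of the less uphill half and of 61% in the other half: within a point of each other: in this class the two halves do not part; this step is of the more uphill half. Three classes, computed alike and ordered by their median reaction energies, each with that median and, behind it, the median of how far the bonds have come at its saddle points: a 1,3-dipolar cycloaddition of a nitrile imine to an alkyne, 149 steps: -107.9 kcal/mol, 15%; a [3,3]-sigmatropic rearrangement of an allylic imidate to an amide (the Overman type), 90 steps: -19.1 kcal/mol, 45%; this step's class, 90 steps: +11.2 kcal/mol, 60%. A next step of this step's class has 2 points to allow for around the class's median: eight of ten or more of its steps keep within that.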